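A student asks: how far is the barrier of this ring-opening step corrected, and what margin do I keep for a further step like it? The groups on the reacting atoms stand in the drawing: `C[C:6]1=[C:1](C)[C:9](C)(C)[CH:8]1O>>C/[C:6]([C:1](C)=[C:9](C)C)=[CH:8]\O`. The bonds that change in this step: a carbon-carbon bond breaks, two carbon-carbon single bonds become double bonds and a carbon-carbon double bond becomes a single bond; the members of its class, steps that start from one molecule, drawn from a public data set and recomputed here, share this pattern. The sorting looks at the changing bonds and at which of them share an atom, at nothing beyond in the molecule; the members hold up to 10 non-hydrogen atoms. The reactant is a four-membered carbon ring with a hydroxyl group on it. C8 bears that hydroxyl group and one hydrogen, and it is the only ring atom with a hydrogen. Its neighbour C9 bears two methyl groups. C1 and C6 are the two ends of the ring double bond, and each bears one methyl group. C6 is joined to C8 and C1 to C9, and the C9-C8 single bond lies opposite C1-C6 in the ring. In the step C9-C8 breaks, C9-C1 rises to a double bond, C1-C6 drops to a single bond, and C8-C6 rises to a double bond. At the saddle point the reacting atoms C1, C6, C8 and C9 form a ring of four atoms. The product is an open-chain diene with an enol end: C8 is now a double-bond carbon bearing the hydroxyl group and a hydrogen, and C9 a double-bond carbon bearing two methyl groups. In this class one molecule passes through the saddle point; its barriers here are measured from the minimum at the reactant end of the path, at B3LYP-D3(BJ)/def2-SVP, gas phase, on that level's own geometries and harmonic frequencies. Zero-point energy is what a molecule's vibrations keep at absolute zero; a barrier takes in its change from starting point to saddle point. A correction of -1.6 kcal/mol leads from this step's barrier of 29.5 kcal/mol in electronic energy to 27.9 kcal/mol with zero-point energy. In the 35 steps counted for this class the median correction is -1.6 kcal/mol, four in five from -2.1 kcal/mol to -1.2 kcal/mol; this step's correction lies inside that range. The rule to carry over: electronic barrier less 1.6 kcal/mol gives the barrier with zero-point energy, within 0.5 kcal/mol for at least four in five counted steps. 29.5 kcal/mol less 1.6 kcal/mol leaves 27.9 kcal/mol; computed: 27.9 kcal/mol; the gap, 0.0 kcal/mol, lies inside the margin.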